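`C/[N+:2]([CH2-:6])=[CH:8]/[C:4](C)=[O:3].C[C:10]#[C:1]CC#N`

Bonds to make: C8-C10 and C6-C1, two new carbon-carbon bonds, in `C/[N+:2]([CH2-:6])=[CH:8]/[C:4](C)=[O:3].C[C:10]#[C:1]CC#N>>C[N:2]1[CH2:6][C:1](CC#N)=[C:10](C)[C@H:8]1[C:4](C)=[O:3]`. Nothing is drawn as breaking. As drawn, from left to right, this step is a 1,3-dipolar cycloaddition of an azomethine ylide to an alkyne. The ylide is `C/[N+:2]([CH2-:6])=[CH:8]/[C:4](C)=[O:3]`. N2 carries the positive charge, a methyl group, a single bond to C6 and a double bond to C8. C6 is a methylene end with the negative charge. C8 bears one hydrogen and an acetyl group, whose carbonyl carbon is C4, with O3 and a methyl group on it. The alkyne is `C[C:10]#[C:1]CC#N`, with the triple bond C10-C1 inside the chain. C10 bears a methyl group, and C1 bears a cyanomethyl group. In `C[N:2]1[CH2:6][C:1](CC#N)=[C:10](C)[C@H:8]1[C:4](C)=[O:3]` the five-membered ring N2, C6, C1, C10, C8 is new, and no formal charge remains. C10-C1 drops to a double bond in that ring, N2-C8 drops to a single bond, C6 is bonded to both N2 and C1, and C8 bears four different groups: hydrogen, acetyl, N2 and C10. In this class two molecules meet at the saddle point; level, geometries and harmonic frequencies: B3LYP-D3(BJ)/def2-SVP, gas phase; both barriers count from the separated molecules. Zero-point energy is what a molecule's vibrations keep at absolute zero; a barrier takes in its change from starting point to saddle point. In electronic energy the barrier is 2.1 kcal/mol, with zero-point energy 3.4 kcal/mol: this step's correction comes to +1.3 kcal/mol. Over 209 counted steps of the class: a median correction of +1.2 kcal/mol, +0.7 kcal/mol to +1.6 kcal/mol for four in five; this step's correction lies inside that range. A margin of 0.5 kcal/mol around the electronic barrier plus 1.2 kcal/mol took in at least four in five of these steps: keep it for a further step. This step's own sum, 3.3 kcal/mol, misses the computed 3.4 kcal/mol by 0.1 kcal/mol: inside the margin.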